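I start with the drawing: `c1ccc(-[c:5]2nc[cH:7][n:9][n:1]2)cc1.C[C:8]#[C:4]Br>>C[c:8]1[cH:7]cn[c:5](-c2ccccc2)[c:4]1Br.[N:9]#[N:1]`.

The forecaster thought that the triazine ring would take electrons from the alkyne. It reasoned that the phenyl group on C5 would extend the conjugation and lower the empty orbitals of the ring. The methyl and the bromine should make the alkyne only a modest donor. An alkyne should also be stiffer and less nucleophilic than an alkene. The forecaster expected bromine on C4 beside the phenyl-bearing C5 to push the barrier up as well. The forecaster concluded that the climb from the complex would be a hard one. The forecaster judged that unsubstituted C7 would be the more accessible electrophilic site. It expected the methyl on C8 to enrich that end of the alkyne, which is probably mistaken, since a methyl usually enriches the far carbon, here C4. On the forecaster's reasoning, C7-C8 should have a tight contact at the saddle point. The forecaster reasoned that the loss of dinitrogen would come after bond formation. It expected N9-C7 to be only slightly stretched at the saddle point. The forecaster pictured partial new bonds and intact leaving bonds at that point. That should place the transition state centrally between complex and product.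

Now I go through it myself, one item at a time. What does the drawing force on me? C5-C4 and C7-C8 form. C5-N1 and N9-C7 break. N1 and N9 leave as `N#N`. What remains is `C[c:8]1[cH:7]cn[c:5](-c2ccccc2)[c:4]1Br`, with the phenyl group on C5, the bromine on C4 and the methyl on C8. I fix that and move on.

The step drawn here, read from left to right, is a Diels-Alder reaction of a triazine or pyridazine with an alkyne in which dinitrogen leaves in the same kinetic step.

From the saddle point the path followed at this level leads down to the aromatic ring and N2 and passes the bicyclic adduct's geometry without stopping at a minimum.

I name the two molecules now: partner A is `c1ccc(-[c:5]2nc[cH:7][n:9][n:1]2)cc1`, which bears N1, C5, C7 and N9, and partner B is `C[C:8]#[C:4]Br`, which bears C4 and C8.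

The frontier orbitals come next. The calculation places the HOMO of partner A at -6.4 eV at B3LYP-D3(BJ)/def2-SVP and the LUMO of partner A at -2.1 eV at B3LYP-D3(BJ)/def2-SVP. On the other molecule I read the HOMO of partner B at -6.9 eV at B3LYP-D3(BJ)/def2-SVP and the LUMO of partner B at 0.3 eV at B3LYP-D3(BJ)/def2-SVP. The gap from the HOMO of partner A to the LUMO of partner B at B3LYP-D3(BJ)/def2-SVP, 6.7 eV, is larger than the gap from the HOMO of partner B to the LUMO of partner A at B3LYP-D3(BJ)/def2-SVP, 4.8 eV. I note that and go to the geometry.

The saddle point is a true one, with a single imaginary frequency of 443i cm-1. I take the new bonds. The optimised structure has C5-C4 measuring 2.35 Å at the transition state. The other new bond has C7-C8 measuring 2.09 Å. The forecast of 2.20 Å for C7-C8 was 0.11 Å too long, which counts as a hit.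

Now the ring bonds that must break. The path opens with C5-N1 measuring 1.34 Å at the reactant end of the path and N9-C7 measuring 1.33 Å. The transition state has C5-N1 measuring 1.39 Å at the transition state. Its partner bond in the ring has N9-C7 measuring 1.38 Å. The forecast of 1.38 Å for N9-C7 was exactly right, which counts as a hit.

Lengths alone leave me short, so I fix my terms. By bond order is meant the Wiberg bond order in the IAO basis, by charge the IAO charge, at B3LYP-D3(BJ)/def2-SVP. How far have the bonds travelled? The new bonds carry a bond order of 0.26 for C5-C4 at the transition state and a bond order of 0.38 for C7-C8. The ring bonds carry a bond order of 1.21 for C5-N1 and a bond order of 1.23 for N9-C7. I also check the two remaining bonds, with a bond order of 1.63 for N1-N9 and a bond order of 2.35 for C4-C8.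

I put these on a common scale. C5-C4 stands at 19% of its change in bond order, and C7-C8 stands at 27% of its change in bond order. C5-N1 stands at 13% of its change in bond order, and N9-C7 stands at 17% of its change in bond order. The four forming and breaking bonds have made 19% of their change in bond order on average. The step has a synchronicity of 0.86 at the transition state. The blind forecast that the transition state would be central does not hold: the saddle point is early.

Which bonds carry the motion over the top? Of the stretching of the four forming and breaking bonds in the imaginary mode, C7-C8 makes up 63%. Of the stretching of the four forming and breaking bonds in the imaginary mode, C5-C4 makes up 34%. The ring bonds come next, and of the stretching of the four forming and breaking bonds in the imaginary mode, C5-N1 makes up 1%. Of the stretching of the four forming and breaking bonds in the imaginary mode, N9-C7 makes up 2%.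

What happens along the whole path? The path runs in two stages through a single transition state, with no minimum between them. Along the path N9-C7 lags behind C7-C8, and along the path C5-N1 lags behind C5-C4. Along the path N9-C7 and C5-N1 change together.

That finishes the structures. Energies are left, and I need their convention. Barriers are counted from the complex of the two partners; unless something else is named they are given in enthalpy, in the gas phase, at ωB97M-V/def2-TZVP//B3LYP-D3(BJ)/def2-SVP.

Where does the path end? The step comes with a reaction energy in enthalpy between the minima at the two ends of the path at ωB97M-V/def2-TZVP//B3LYP-D3(BJ)/def2-SVP in the gas phase that comes to -97.2 kcal/mol.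

What does it cost to reach the saddle point? I split that cost by molecule. The 18.7 kcal/mol of electronic energy to distort partner A, the 18.6 kcal/mol of electronic energy to distort partner B and the electronic interaction energy of -16.3 kcal/mol between them add up to the barrier of 21.0 kcal/mol in electronic energy above the separated molecules at B3LYP-D3(BJ)/def2-SVP in the gas phase.

One number remains, the climb from the complex. The calculation puts it at a 29.9 kcal/mol barrier in enthalpy above the complex of the two partners at ωB97M-V/def2-TZVP//B3LYP-D3(BJ)/def2-SVP in the gas phase. The blind forecast of 27.0 kcal/mol for the barrier in enthalpy above the complex of the two partners at ωB97M-V/def2-TZVP//B3LYP-D3(BJ)/def2-SVP in the gas phase was 2.9 kcal/mol too low.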